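`COC[C:9]1=[CH:1][CH2:7][N:4]=[N:6][C@H:3]1C>>COC/[C:9]([CH:1]=[CH2:7])=[CH:3]\C.[N:4]#[N:6]`

`CC(C)[C:9]1=[CH:1][CH2:7][N:4]=[N:6][C@@H:3]1C>>CC(C)/[C:9]([CH:1]=[CH2:7])=[CH:3]\C.[N:4]#[N:6]`

The pair shown is made of two reactions of a single class: each time, from left to right as drawn, a retro-Diels-Alder loss of dinitrogen from a 3,6-dihydropyridazine to a diene.

One change separates the two structures: the methoxymethyl member has a methoxymethyl group where the isopropyl member has an isopropyl group. The rest of the account is common to both members. Left-hand side: one molecule, a six-membered ring running C9, C1, C7, N4, N6, C3 and back to C9, with double bonds at C1-C9 and N6-N4 and a methyl group on C3. Right-hand side: two molecules, an open-chain diene and dinitrogen. The ring is gone on the right: C7-N4 breaks and C3-N6 breaks. N4 and N6 make up the dinitrogen, and N6-N4 rises to a triple bond. In the diene, C7-C1 rises to a double bond, C9-C3 rises to a double bond, and C1-C9 drops to a single bond. The carbon chain reads C7, C1, C9, C3, with C7 as a methylene end. Now the varied group: on each side it sits directly on C9. That makes it a substituent on an atom whose own bonds change, C1-C9 and C9-C3, and C9 stands next to C3, the carbon that loses N6.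

Either member's reaction energy is a difference between the separate, relaxed molecules of the two sides: right-hand side less left-hand side; the structures of reactants and products were optimised once, at B3LYP-D3(BJ)/def2-SVP, and both levels use them; a difference of 1.0 kcal/mol or less is too close to call; above that, the lower reaction energy is the more negative or less positive one; neither the kind of energy nor the medium changes: each number is an electronic reaction energy in the gas phase.

At B3LYP-D3(BJ)/def2-SVP the reaction energy of the methoxymethyl member is -30.1 kcal/mol and that of the isopropyl member -28.1 kcal/mol; the two differ by 2.0 kcal/mol, with the methoxymethyl member the lower.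

At ωB97M-V/def2-TZVP, -34.8 kcal/mol is computed as the reaction energy of the methoxymethyl member, -32.2 kcal/mol as that of the isopropyl member; the two differ by 2.6 kcal/mol, with the methoxymethyl member the lower.

Subtracting the methoxymethyl member's reaction energy from the isopropyl member's gives the energy of a formal exchange: the isopropyl member's reaction forwards, the methoxymethyl member's backwards.

Putting ωB97M-V/def2-TZVP in place of B3LYP-D3(BJ)/def2-SVP shifts the methoxymethyl member's reaction energy by -4.7 kcal/mol and the isopropyl member's by -4.1 kcal/mol; the difference between the two changes by 0.6 kcal/mol, from +2.0 kcal/mol to +2.6 kcal/mol.

From 253 reactions of this class 315 pairs were formed and counted: by size, reaction energies shift by 4.5 kcal/mol in the median and differences change by 0.5 kcal/mol; eight in ten differences change by no more than 1.2 kcal/mol; of 240 pairs with a lower member at B3LYP-D3(BJ)/def2-SVP, that member is still the lower at ωB97M-V/def2-TZVP in 201, the other one in none, and the call is too close in 39; this pair was itself counted for the class.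

If a further pair from the class is to be judged, carry the difference at B3LYP-D3(BJ)/def2-SVP over unchanged; eight times out of ten the difference at ωB97M-V/def2-TZVP lies within 1.2 kcal/mol of that; in 201 of the 240 ranked pairs the lower member stays the same; for a single reaction energy the median shift is 4.5 kcal/mol: at least twice a difference's 0.5 kcal/mol; the accuracy of either level is not what these counts test.

In this pair the difference changes by 0.6 kcal/mol, within the rule's 1.2 kcal/mol; the methoxymethyl member stays the lower member, at B3LYP-D3(BJ)/def2-SVP and at ωB97M-V/def2-TZVP.

How often such an estimate holds was counted on some computed cases of the class; for further cases it may hold less often.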